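The forecaster had before it the drawn structures, the bonds that change and the setting of the calculation, and none of its numbers. The reactant `OC[C@H:4]1[CH2:5][CH2:7][CH2:9][O:1]1` is a saturated five-membered ring ether that bears a hydroxymethyl group on C4. The products are `C=O` and `C=CCCO`. With labels on the reacting atoms the step reads `OC[C@@H:4]1[O:1][CH2:9][CH2:7][CH2:5]1>>[O:1]=[CH2:9].OC[CH2:4][CH:5]=[CH2:7]`. H5 moves between two neighbouring ring carbons: C5-H5 breaks and C4-H5 forms. The ring opens at two places, where C4-O1 breaks and C7-C9 breaks. C5-C7 rises to a double bond, and C9-O1 rises to a double bond. The reacting atoms form a ring of six atoms at the saddle point. The hydroxymethyl group takes no part in any of these changes as drawn.

From these structures the forecaster reasoned toward a barrier by way of geometry. It reasoned that C4 and C5 are bonded to each other, so that the hydrogen would have to bridge adjacent carbons at acute angles. The forecaster argued that the breaking bonds are ordinary bonds of a saturated ether, and that the two new double bonds would give only limited compensation. The barrier was therefore expected to lie above those of open-chain relatives of this fragmentation. On the lengths, the forecaster pictured a hydrogen partly transferred and still closer to the donor carbon C5. The contact to C4 was expected to stay long, since the forecaster thought that the bridging geometry would keep it from closing until the other two breaking bonds had given way. The forecaster judged that substantial breaking of bonds and a hydrogen only partly moved should place the transition state as central.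

The geometry comes first. For the forming bond, the optimised saddle point shows C4-H5 measuring 1.32 Å at the transition state, against C4-H5 measuring 1.11 Å at the product end of the path. The blind forecast of 1.48 Å for C4-H5 at the transition state is 0.16 Å longer than the calculated value. The donor bond starts with C5-H5 measuring 1.10 Å at the reactant end of the path, and the saddle point has C5-H5 measuring 1.37 Å at the transition state. On this second length, the forecast of 1.26 Å for C5-H5 is 0.11 Å shorter than the calculated value and counts as a hit. The two ring bonds complete the geometry of the saddle point, with C7-C9 measuring 1.77 Å and C4-O1 measuring 2.35 Å. The motion across the saddle point is described by a single imaginary frequency of 1257i cm-1. Within that mode, C5-H5 makes up 56% of the stretching of the four forming and breaking bonds in the imaginary mode, and C4-H5 makes up 38% of the stretching of the four forming and breaking bonds in the imaginary mode.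

A length alone leaves open how far a bond has changed. A convention is needed for that question: charges are IAO charges and bond orders are Wiberg bond orders in the IAO basis. For the ring bond to oxygen, C4-O1 stands at 79% of its change in bond order at the transition state. For the ring bond between the two carbons, C7-C9 stands at 34% of its change in bond order. The two bonds to the hydrogen lie between these values: C4-H5 stands at 51% of its change in bond order, and C5-H5 stands at 57% of its change in bond order. The mean is available as well: on average the four forming and breaking bonds stand at 55% of their change in bond order. Concerning the place of the saddle point between the two ends, the blind forecast that the transition state would be central holds: the transition state is central.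

The energy remains. Its convention is as follows: unless something else is named, an energy here is an electronic energy at B3LYP-D3(BJ)/def2-SVP in the gas phase, and a barrier is counted from the minimum at the reactant end of the path. The two minima are separated by a 26.0 kcal/mol reaction energy in electronic energy between the minima at the two ends of the path at B3LYP-D3(BJ)/def2-SVP in the gas phase. For the climb to the saddle point the calculation finds a barrier of 85.0 kcal/mol in electronic energy above the minimum at the reactant end of the path at B3LYP-D3(BJ)/def2-SVP in the gas phase. The blind forecast of 72.0 kcal/mol for the barrier in electronic energy above the minimum at the reactant end of the path at B3LYP-D3(BJ)/def2-SVP in the gas phase lies 13.0 kcal/mol under the calculated value.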